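What has to be known before anything else? The structures: `[n:9]1c2N(C)C(COc2c[c:2](Nc2cc3c(c(C)c2F)ncn3CC2CC2)[cH:8]1)=O.[CH3:4]>>c1(c(c(c2c(n(CC3CC3)cn2)c1)C)F)N[C:2]1[C@@H:8]([N:9]=C2N(C)C(COC2=C1)=O)[CH3:4]`. The forecaster thought that the methyl radical would attack ring carbon C8, next to ring nitrogen N9. The drawing shows an addition of a small carbon radical to a ring carbon of a six-membered aromatic ring.

What would such an attack have to pay for? The forecaster reasoned that C8 would change from flat to tetrahedral and that the ring would lose its aromatic character. It pictured the unpaired electron spread over C2, the oxygen-bearing ring carbon and N9. It thought that the amino nitrogen on C2 would add further stabilisation. The forecaster judged the methyl radical nearly neutral in polarity, so the donating groups on the ring should neither help nor hurt much. It took methyl addition to benzene or pyridine as the closest comparison, and it argued that attack beside a ring nitrogen should be slightly easier than attack on a benzene carbon. The forecaster assumed that weak dispersion attraction would lower the electronic barrier slightly. And the new bond at the saddle point? The forecaster reasoned that an exothermic addition should have an early transition state with the forming bond long. It judged that nothing here should shift that separation much from other methyl additions to aromatic rings.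

Now the calculation, and with it the question of what its energies stand for. Gas-phase electronic energy is meant, counted from the separate molecules. The source of both energies and geometries is OrbMol v2 (a neural network potential).

How far apart do the two sides of the step lie? The answer is a reaction energy that comes to -25.8 kcal/mol between the isolated, relaxed molecules of the two sides. And how high is the climb between them? The calculation finds a barrier of 5.0 kcal/mol. The blind forecast of 8.0 kcal/mol for the barrier came out 3.0 kcal/mol too high. The barrier belongs to one initial conformer.

What must be known about the ring at the point of attack? In the product as drawn, C2-C8 and C8-N9 are single bonds, and C8 carries the new methyl group. The three structures show C2-C8 of length 1.39 Å at the path's start, C2-C8 measuring 1.41 Å in the transition state and C2-C8 measuring 1.51 Å at the end of the path. Beside it in the ring stand C8-N9 measuring 1.34 Å at the reactant end of the path, C8-N9 measuring 1.35 Å at the saddle and C8-N9 measuring 1.45 Å at the path's product end.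

One question remains: how long is the new bond itself? The optimised product has a C8-C4 separation of 1.54 Å at the path's end, and the saddle point has C8-C4 measuring 2.22 Å in the transition structure. The guess of 2.30 Å for C8-C4 ended up 0.08 Å too long. The potential mimics ωB97M-V/def2-TZVPD. To match DFT on steps of this kind, the energy of the separated reactants was raised by four tenths of a kcal/mol.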